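`CC[C:6]([CH2:4][CH2:9][CH:3]=[CH2:7])=[CH2:2]`

Look at the ring of six atoms in which everything happens: C2, C6, C4, C9, C3 and C7. In the reactant `CC[C:6]([CH2:4][CH2:9][CH:3]=[CH2:7])=[CH2:2]` five of the six links of that ring are already bonds, and the open link lies between the two methylene ends, C7 and C2. Follow the drawing to the product `CC[C:6](=[CH2:4])[CH2:2][CH2:7][CH:3]=[CH2:9]`. C7-C2 forms. C9-C4 breaks. C3-C9 rises to a double bond and so does C4-C6. C7-C3 drops to a single bond, and C6-C2 drops to a single bond too. The six reacting atoms take a chair shape at the transition state. Did you notice what the product is once the labels are taken off? It is `C=CCCC(=C)CC`, the same molecule as the reactant, with an ethyl group on C6 on both sides.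

So there is one saddle point. How high is it, and does that question have one answer? Before any number you need a convention: barriers are counted from the reactant at its lowest located minimum; unless something else is named they are given in electronic energy, in the gas phase, at ωB97M-V/def2-TZVP//B3LYP-D3(BJ)/def2-SVP. In that convention the calculation gives a barrier of 38.1 kcal/mol in electronic energy above the reactant at its lowest located minimum at ωB97M-V/def2-TZVP//B3LYP-D3(BJ)/def2-SVP in the gas phase.

Is there another starting point? The path that leads away from the saddle point toward the reactant stops in a minimum of its own. For that one the calculation gives a barrier of 38.2 kcal/mol in electronic energy above the minimum at the reactant end of the path at ωB97M-V/def2-TZVP//B3LYP-D3(BJ)/def2-SVP in the gas phase.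

Now keep the lowest minimum as the zero and change the kind of energy, one rung at a time. With the vibrations in their ground state, the calculation gives a barrier of 37.0 kcal/mol in electronic energy with zero-point energy above the reactant at its lowest located minimum at ωB97M-V/def2-TZVP//B3LYP-D3(BJ)/def2-SVP in the gas phase. One rung on, it gives a barrier of 36.5 kcal/mol in enthalpy above the reactant at its lowest located minimum at ωB97M-V/def2-TZVP//B3LYP-D3(BJ)/def2-SVP in the gas phase. What if the low modes are treated after Grimme? Then, by the calculation, going from electronic energy to free energy (low modes after Grimme, 1 atm) lowers the barrier by 1.1 kcal/mol. And the standard state? The standard state of a free energy for dissolved species is a fixed reference concentration for each species, in place of the fixed reference pressure used for a gas. With that change, the calculation gives a barrier of 37.1 kcal/mol in free energy (low modes after Grimme, 1 M) above the reactant at its lowest located minimum at ωB97M-V/def2-TZVP//B3LYP-D3(BJ)/def2-SVP in the gas phase. That leaves the plain harmonic treatment, for which the calculation gives a barrier of 36.4 kcal/mol in free energy (harmonic, 1 atm) above the reactant at its lowest located minimum at ωB97M-V/def2-TZVP//B3LYP-D3(BJ)/def2-SVP in the gas phase.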